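`C[C:7](C)=[S+:3][O-:4].COC(=O)OC[C:1]#[CH:2]`

Five atoms make the ring in which the bonds change here: C7, S3 and O4 of `C[C:7](C)=[S+:3][O-:4]`, and C1 and C2 of `COC(=O)OC[C:1]#[CH:2]`. Take the three-atom chain. C7 carries two methyl groups and is double-bonded to S3, and S3 is bonded to O4, so C7 and O4 are the ends of the chain. Now the other molecule. C1 and C2 are joined by a triple bond, C1 carries the side chain with the carbonate group, and C2 carries a hydrogen.

What has to happen? Each end of the chain must bond to one carbon of the triple bond, and you can pair them in two ways. Here is one: `C[C:7](C)=[S+:3][O-:4].COC(=O)OC[C:1]#[CH:2]>>COC(=O)OC[C:1]1=[CH:2][O:4][S:3][C:7]1(C)C`. C7-C1 forms and O4-C2 forms, and this is the substituted carbon at carbon path. Here is the other: `C[C:7](C)=[S+:3][O-:4].COC(=O)OC[C:1]#[CH:2]>>COC(=O)OC[C:1]1=[CH:2][C:7](C)(C)[S:3][O:4]1`. C7-C2 forms and O4-C1 forms, and this is the substituted carbon at oxygen path. Where does O4 land, then? On C2 in the one drawing, on C1 in the other. On both paths C7-S3 drops to a single bond, and C1-C2, drawn triple, stands double in the product. Each product holds a five-membered ring in which sulfur is bonded to oxygen.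

You now hold the whole fork, and two questions lie open. How far have the new bonds come at each transition state? And which pairing has the lower barrier, and by how much?

You need a yardstick for the first question: bond orders are Wiberg bond orders in the IAO basis, at B3LYP-D3(BJ)/def2-SVP. Take the substituted carbon at carbon path. C7-C1 has made 30% of its change in bond order at the transition state of the substituted carbon at carbon path, and O4-C2 has made 32% of its change in bond order. Does one of the two bonds run ahead here? O4-C2 and C7-C1 are about equally far along at the transition state of the substituted carbon at carbon path. Now turn to the substituted carbon at oxygen path, with its own pair of bonds. C7-C2 has made 37% of its change in bond order at the transition state of the substituted carbon at oxygen path, and O4-C1 has made 24% of its change in bond order.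

On to the second question, and with it the energies. For these, the level is ωB97M-V/def2-TZVP//B3LYP-D3(BJ)/def2-SVP in the gas phase, the energies are given in electronic energy and a barrier is counted from the separated molecules, unless something else is named. Put the two barriers side by side: going from the substituted carbon at carbon path to the substituted carbon at oxygen path lowers the barrier in electronic energy above the separated molecules at ωB97M-V/def2-TZVP//B3LYP-D3(BJ)/def2-SVP in the gas phase by 1.8 kcal/mol, from 22.6 kcal/mol to 20.8 kcal/mol. What is the verdict? The substituted carbon at oxygen path is favoured over the substituted carbon at carbon path, of the paths computed.

What sets the two transition states apart? Begin with their place on the path: the transition state is early in both paths. Has one of them come further overall? The mean share of their change in bond order that the two forming bonds have made at the transition state of the substituted carbon at carbon path, 31%, and that at the transition state of the substituted carbon at oxygen path, 31%, are about the same. And the balance between the two new bonds in each? The synchronicity at the transition state of the substituted carbon at carbon path, 0.97, is larger than that at the transition state of the substituted carbon at oxygen path, 0.78. What about the products, those two five-membered rings? The reaction energy in electronic energy between the separate, relaxed molecules of the two sides at ωB97M-V/def2-TZVP//B3LYP-D3(BJ)/def2-SVP in the gas phase on the substituted carbon at carbon path, -51.1 kcal/mol, and that on the substituted carbon at oxygen path, -50.8 kcal/mol, are about the same. One more comparison of barriers remains for you to weigh: the barrier in electronic energy above the separated molecules at B3LYP-D3(BJ)/def2-SVP in the gas phase on the substituted carbon at carbon path, 12.0 kcal/mol, and that on the substituted carbon at oxygen path, 11.1 kcal/mol, are about the same.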